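What can be said about this barrier before anything is computed for this molecule? The drawings come first. The reactant is `C[N:7](C)[C:4](=[O:3])/[C:6](N)=[N:9]\O`. Its dimethylamino nitrogen N7 is bonded to the carbonyl carbon C4, which bears O3 and is joined to C6. C6 carries an amino group and a double bond to N9, and N9 bears a hydroxyl group. The product is `C[N:7](C)[N:9](O)[C:6](N)=[C:4]=[O:3]`. There N7 sits on N9, and C4 is left with two neighbours, C6 and O3. So the dimethylamino group moves from carbon to nitrogen: N7-N9 forms and N7-C4 breaks. In the drawings C4-C6 rises to a double bond and C6-N9 drops to a single bond. N7, C4, C6 and N9 are the four atoms that close a ring at the transition state, and O3 stands outside it.

Is there a set of related reactions to lean on, and what makes them one set?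

The members of the class share this much: N7-N9 forms, N7-C4 breaks, and C4-C6 and C4-O3 and C6-N9 change their bond order, from one reactant molecule, in the RGD1 data set, computed anew at B3LYP-D3(BJ)/def2-SVP. Nothing else is shared by rule. The numbers of the class are counted over 43 of the reactions of this class from the RGD1 data set that we have computed anew, each with a path of our own that joins its two ends.

Before a number from such a card is trusted, what energy is meant? Here unless something else is named, an energy here is an electronic energy at ωB97M-V/def2-TZVP on geometries from B3LYP-D3(BJ)/def2-SVP in the gas phase, and a barrier is counted from the minimum at the reactant end of the path.

How close does the card come when it is tried on its own members? The test yields a mean absolute error of 9.7 kcal/mol for the card's own estimate of the barrier in electronic energy (the median of the other members), each member left out in turn. As a count of close hits, for 28% of the members the left-out estimate lies within two kcal/mol of the calculated barrier.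

With that margin in mind, where does the card place its barriers? The anchor is a median barrier of the class of 86.4 kcal/mol in electronic energy above the minimum at the reactant end of the path. Toward the bottom of the spread stands a 10th-percentile barrier of the class of 71.1 kcal/mol.

What does this give for the molecule at hand, once its own entry is taken out of the count? For the dimethylamino shift, the class card's estimate of 86.5 kcal/mol for the barrier in electronic energy above the minimum at the reactant end of the path at ωB97M-V/def2-TZVP//B3LYP-D3(BJ)/def2-SVP in the gas phase, made without this reaction, came out 2.2 kcal/mol too high.

What did the calculation on the molecule itself find? The path through the saddle point has a barrier of 84.3 kcal/mol in electronic energy above the minimum at the reactant end of the path at ωB97M-V/def2-TZVP//B3LYP-D3(BJ)/def2-SVP in the gas phase. And where does the product end of that path lie? The ketene-like product comes with a reaction energy of 60.8 kcal/mol in electronic energy between the minima at the two ends of the path at ωB97M-V/def2-TZVP//B3LYP-D3(BJ)/def2-SVP in the gas phase. As for the place of the saddle point along the path, the transition state is central.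

Can the card also speak about geometry? For the new bond it holds a median N7-N9 length of 1.81 Å at the transition states of the class. For the bond that is given up, its spread runs between a 10th-percentile N7-C4 length of 1.55 Å and a 90th-percentile N7-C4 length of 1.95 Å.

How do the estimates of the two lengths stand for this reaction? On the nitrogen-nitrogen contact, the class card's estimate of 1.81 Å for N7-N9 at the transition state, made without this reaction, came out 0.12 Å too short. On the bond from nitrogen to the carbonyl carbon, the class card's estimate of 1.57 Å for N7-C4 at the transition state, made without this reaction, came out 0.02 Å too long. The optimised saddle point itself has lengths of 1.93 Å for N7-N9 and 1.55 Å for N7-C4 at the transition state.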